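The case under discussion is `C[C:6]#[N+:4][N-:3][C:2](C1CCC1)=[C:5](C)[CH3:10]>>C/[CH:6]=[N:4]/[N:3]=[C:2](/C1CCC1)[C:5](C)=[CH2:10]`. On the left, C6 is the nitrile carbon: it carries a methyl group and is bonded to N4, and N4 is bonded to N3. N3 is bonded to C2, which bears a cyclobutyl ring and is double-bonded to C5. C5 carries two methyl groups, and one of them holds C10 with its hydrogen H10. The step drawn here, read from left to right, is a [1,6] shift of hydrogen from a methyl group, cis to the dipole on the far carbon of the vinyl group, to the nitrile carbon of an N-vinyl nitrile imine, giving an azine. This shift is one of two rival steps of this nitrile imine, and this calculation does not show it to beat the other, ring closure to a 4H-pyrazole.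

The drawing fixes the bookkeeping. One bond forms, H10-C6, and one breaks, H10-C10. C10-C5 rises to a double bond, C2-N3 rises to a double bond, and C5-C2 drops to a single bond. N4-C6 is drawn triple on the left and double on the right. The structures leave the rest open. How long are the two bonds to H10 at the saddle point?

The optimised structure has a single imaginary frequency of 1253i cm-1 and lengths of 1.40 Å for H10-C6 and 1.33 Å for H10-C10 at the transition state. For reference, the two ends of the path contain H10-C10 measuring 1.11 Å at the reactant end of the path and H10-C6 measuring 1.11 Å at the product end of the path.

Lengths alone do not give the progress of each bond, and for that the discussion turns to bond orders. Bond orders are Wiberg bond orders in the IAO basis and charges are IAO charges, at B3LYP-D3(BJ)/def2-SVP. How far has each bond to H10 come? The saddle point contains H10-C6 with a bond order of 0.41 at the transition state and H10-C10 with a bond order of 0.51. H10-C6 has covered 44% of the way to its product bond order, and H10-C10 has covered 46% of the way to its product bond order. H10-C10 and H10-C6 are about equally far along at the transition state. The calculation assigns a synchronicity of 0.98 at the transition state. The transition state is central, and along the path the bonds change in one stage.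

What of the chain between the two carbons that exchange the hydrogen? Its carbon end contains C10-C5 with a bond order of 1.28 at the transition state, C2-N3 with a bond order of 1.30 and C5-C2 with a bond order of 1.45. Toward the nitrile carbon, the same structure has N4-C6 with a bond order of 1.97 and N4-N3 with a bond order of 1.36.

Which charges do the three atoms of the transfer carry? For the migrating atom the calculation places a charge of 0.13 e on H10 at the reactant end of the path and a charge of 0.12 e on H10 at the transition state. The carbon it leaves has a charge of -0.39 e on C10 at the reactant end of the path and a charge of -0.35 e on C10 at the transition state. The carbon it joins has a charge of -0.04 e on C6 at the reactant end of the path and a charge of 0.01 e on C6 at the transition state.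

How high is the saddle point, and where does the step end? What follows is electronic energy at ωB97M-V/def2-TZVP on geometries from B3LYP-D3(BJ)/def2-SVP in the gas phase, with each barrier counted from the minimum at the reactant end of the path, wherever nothing else is named. The calculation gives a 22.5 kcal/mol barrier in electronic energy above the minimum at the reactant end of the path at ωB97M-V/def2-TZVP//B3LYP-D3(BJ)/def2-SVP in the gas phase. The step closes with a reaction energy that comes to -29.4 kcal/mol in electronic energy between the minima at the two ends of the path at ωB97M-V/def2-TZVP//B3LYP-D3(BJ)/def2-SVP in the gas phase.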